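Here is the step as drawn: `c1c2[c:6]([C@@H](O)CN(C)C2)[cH:2][c:3](OCCCn2cc([N+]([O-])=O)nc2)c1.[CH3:9]>>c1n(CCCO[C:3]2[C@H:2]([C:6]3[C@@H](O)CN(C)CC=3C=C2)[CH3:9])cnc1[N+]([O-])=O`.

The forecaster thought of the methyl radical attacking ring carbon C2 and forming a new carbon-carbon bond there. It reasoned that the ring would lose its aromatic character in that act. The drawing shows an attack of a small carbon radical at a carbon of a six-membered aromatic ring.

I fix the labels before going on. C2 carries a hydrogen. C3 bears the oxygen of the long side chain. C6 is a fusion carbon of the second ring. The one bond that forms is C2-C9. C3-C2 and C2-C6 each drop to a single bond.

Back to the forecast. The forecaster judged that the new bond would largely repay the cost to the ring. It concluded that the step should release a moderate amount of energy. It expected an early transition state with the incoming carbon far from C2. Attack at C2 should put unpaired spin on C3 and on the other ortho and para positions. Spin on the oxygen-bearing carbon should gain a little from the oxygen lone pair. The alkyl substituent should help slightly. The forecaster judged the methyl radical nearly neutral. It expected only small polar effects. The nitroimidazole group should matter little on its remote, flexible chain. The flanking substituents should add a minor penalty, and that penalty should cancel part of the electronic benefit. Against methyl addition to plain benzene, this ring should have a similar or slightly lower barrier. The forecaster expected a forming bond typical of methyl addition to an aromatic ring carbon. It mistakenly took such a bond to be slightly longer than in additions to simple alkenes, when it is typically shorter.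

I leave the forecast there and ask for an energy. Energies are gas-phase electronic energy, counted from the separate molecules. Geometries and energies rest on a neural network potential named OrbMol v2.

How high is the climb? The computation shows a 6.6 kcal/mol barrier. The blind forecast of 8.0 kcal/mol for the barrier ended up 1.4 kcal/mol too high. The barrier belongs to a single starting conformer.

I commit to the balance of the step next. The two sides differ by a reaction energy of -18.7 kcal/mol between the isolated, relaxed molecules of the two sides.

Now the ring. The bond toward the oxygen-bearing carbon shows C3-C2 measuring 1.38 Å at the path's reactant end, a C3-C2 distance of 1.41 Å at the saddle point and a C3-C2 distance of 1.50 Å at the product end of the path.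

I move to the other side of the attacked carbon. There I read a C2-C6 distance of 1.39 Å at the path's start, a C2-C6 distance of 1.42 Å at the saddle and a C2-C6 distance of 1.51 Å at the path's end.

Now the new bond. The finished bond has C2-C9 at 1.55 Å at the path's end.

One distance remains. The saddle point has C2-C9 of length 2.20 Å in the transition structure. The forecast of 2.28 Å for C2-C9 proved 0.08 Å too long. The potential approximates ωB97M-V in def2-TZVPD. To agree with DFT on similar steps, the energy of the separated reactants was raised by four tenths of a kcal/mol.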